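`CC(=O)N(C)[C:6]1=[CH:5][C@H:7]2O[C@@H:4]1[CH:3]=[CH:9]2`

The bonds to be broken are C7-C5 and C4-C6 in `CC(=O)N(C)[C:6]1=[CH:5][C@H:7]2O[C@@H:4]1[CH:3]=[CH:9]2>>CC(=O)N(C)[C:6]#[CH:5].o1[cH:7][cH:9][cH:3][cH:4]1`. The step drawn here, read from left to right, is a retro-Diels-Alder loss of an alkyne from a 7-oxanorbornadiene to a furan.

The reactant is a bicycle of seven ring atoms. A six-membered carbon ring runs through C6, C5, C7, C9, C3 and C4, and an oxygen atom bridges C7 and C4. That bridge creates two five-membered rings, which share the oxygen, C7 and C4. The six-membered ring holds two carbon-carbon double bonds, C6-C5 and C9-C3. C7 and C4 each carry one hydrogen and are drawn as stereocentres. C5, C3 and C9 also carry one hydrogen each. C6 alone bears a substituent: an amide nitrogen with a methyl group and an acetyl group. The acetyl group and the methyl group on the nitrogen stand outside the bonds that change.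

The reaction as drawn makes a new bond between no pair of atoms that are apart in the reactant. C7-C5 and C4-C6 break, and this cuts the two-carbon unit of C5 and C6 out of the bicycle. Within that unit, C6-C5 rises to a triple bond. The product `[CH:5]#[C:6]N(C)C(C)=O` is an alkyne with a terminal hydrogen on C5 and the amide nitrogen on C6. In the remaining ring, C7-C9 and C3-C4 each rise to a double bond, and C9-C3 drops to a single bond. That ring is the furan `[cH:3]1[cH:9][cH:7]o[cH:4]1`, in which the oxygen stays bonded to C7 and C4.

Barriers from the reactant at its lowest located minimum, in electronic energy, in the gas phase, on geometries optimised at B3LYP-D3(BJ)/def2-SVP. 37.5 kcal/mol at B3LYP/def2-SVP, 37.6 kcal/mol at B3LYP-D3(BJ)/def2-SVP: this step's barrier moves by +0.1 kcal/mol between the two. In its class, 153 steps computed alike, the same change comes to -0.1 kcal/mol in the median and to between -0.5 kcal/mol and +0.7 kcal/mol in eight of ten: this step lies inside that span. A small median move, -0.1 kcal/mol: on a next step of this class computed alike allow for 0.8 kcal/mol around the barrier at B3LYP/def2-SVP with the median added: so near the sum came to the barrier at B3LYP-D3(BJ)/def2-SVP in eight of ten or more of these steps. For this step the sum is 37.4 kcal/mol and the barrier at B3LYP-D3(BJ)/def2-SVP 37.6 kcal/mol: 0.2 kcal/mol apart, within the allowance.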